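Look at what sits on the reacting atoms of the two molecules on the board. One is `C[C:6]1=[N+:9]([O-:3])CCC1`, a five-membered ring. Its C6 carries a methyl group and is double-bonded to N9, and N9 bears O3. N9 has the positive formal charge and O3 the negative one. Three methylene groups close the ring from N9 back to C6. The other molecule is `CS[C:8]#[C:7]C`, with a triple bond between C7 and C8. What hangs on each end of that triple bond? C8 carries the methylthio group and C7 a methyl group.

How can these two meet? C6 and O3, the two ends of the chain C6, N9, O3, must each bond to one alkyne carbon, and you have two ways to arrange that. On one path, C6-C8 forms and O3-C7 forms: `C[C:6]1=[N+:9]([O-:3])CCC1.CS[C:8]#[C:7]C>>CS[C:8]1=[C:7](C)[O:3][N:9]2CCC[C@:6]21C`. This is the methylthio-bearing carbon at carbon path. On the other, C6-C7 forms and O3-C8 forms: `C[C:6]1=[N+:9]([O-:3])CCC1.CS[C:8]#[C:7]C>>CS[C:8]1=[C:7](C)[C@:6]2(C)CCC[N:9]2[O:3]1`. This is the methylthio-bearing carbon at oxygen path. Either way two new bonds form, and a new five-membered ring of C6, N9, O3, C7 and C8 stands beside the old ring, sharing C6 and N9. The triple bond between C7 and C8 ends as a double bond, and the double bond between C6 and N9 ends as a single bond.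

What should you expect from the drawings alone? Here is how a blind forecaster reasoned. The forecaster reasoned that the sulfur lone pair would push electron density through the triple bond onto C7. The forecaster argued that the frontier orbitals would pair C6 with C7 and O3 with C8. The forecaster thought that the methylthio group would be the larger one, and that C6 would be the end with less room. The forecaster argued that a methylthio-bearing carbon at C6 would press its group against the methyl on C6 and the ring methylene, while it pictured that group in open space beside O3. The forecaster judged that both arguments would point the same way. The forecaster expected that the methylthio-bearing carbon at oxygen path would have the lower barrier, and it guessed a figure for the gap.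

For what comes now, the setting, unless another is named: electronic energy, ωB97M-V/def2-TZVP//B3LYP-D3(BJ)/def2-SVP, the gas phase, with a barrier measured from the separated molecules. On the order of the two paths, the blind forecast that the methylthio-bearing carbon at oxygen path would have the lower barrier does not hold: the barrier in electronic energy above the separated molecules at ωB97M-V/def2-TZVP//B3LYP-D3(BJ)/def2-SVP in the gas phase on the methylthio-bearing carbon at carbon path, 10.5 kcal/mol, is lower than that on the methylthio-bearing carbon at oxygen path, 14.9 kcal/mol. The blind forecast of 3.5 kcal/mol for the gap by which the methylthio-bearing carbon at oxygen path would lie below the other, both barriers taken in electronic energy above the separated molecules at ωB97M-V/def2-TZVP//B3LYP-D3(BJ)/def2-SVP in the gas phase, came out 7.9 kcal/mol too large.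

Where does that leave the pair? The methylthio-bearing carbon at carbon path is favoured over the methylthio-bearing carbon at oxygen path, of the paths computed, and the barrier in electronic energy above the separated molecules at ωB97M-V/def2-TZVP//B3LYP-D3(BJ)/def2-SVP in the gas phase of the methylthio-bearing carbon at carbon path lies 4.4 kcal/mol below that of the methylthio-bearing carbon at oxygen path.

Next, walk each path to its saddle point and ask what you find there. On both paths the reacting atoms at the transition state form a ring of five atoms. How far have the new bonds come? You need one definition for that: by bond order is meant the Wiberg bond order in the IAO basis, by charge the IAO charge, at B3LYP-D3(BJ)/def2-SVP. Start with the path that joins C8 to C6: C6-C8 has made 31% of its change in bond order at the transition state of the methylthio-bearing carbon at carbon path, and O3-C7 has made 32% of its change in bond order. At the transition state of the methylthio-bearing carbon at carbon path, O3-C7 and C6-C8 are about equally far along. Now its rival: C6-C7 has made 34% of its change in bond order at the transition state of the methylthio-bearing carbon at oxygen path, and O3-C8 has made 27% of its change in bond order. Where do these points sit on the way to the products? The transition state is early in both paths.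

What about the charges? At the nitrone end, the two paths are about the same in the charge on C6 and the charge on O3, all at the transition state. The alkyne carbons are the next place to look, and you should compare C8 with C8 and C7 with C7 as you read. On the one path you find a charge of -0.32 e on C8 at the transition state of the methylthio-bearing carbon at carbon path and a charge of 0.00 e on C7. On the other you find a charge of -0.19 e on C8 at the transition state of the methylthio-bearing carbon at oxygen path and a charge of -0.12 e on C7.

And the far end of each path? The reaction energy in electronic energy between the separate, relaxed molecules of the two sides at ωB97M-V/def2-TZVP//B3LYP-D3(BJ)/def2-SVP in the gas phase on the methylthio-bearing carbon at carbon path, -50.5 kcal/mol, is lower than that on the methylthio-bearing carbon at oxygen path, -46.4 kcal/mol.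

Finally, the barriers once more, at the geometry's own level: the barrier in electronic energy above the separated molecules at B3LYP-D3(BJ)/def2-SVP in the gas phase on the methylthio-bearing carbon at carbon path, 5.9 kcal/mol, is lower than that on the methylthio-bearing carbon at oxygen path, 9.4 kcal/mol.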